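What has to be known before a barrier can be trusted? To begin with, what is drawn. In the ketene `O=[C:2]=[CH:7]F`, fluorine and a hydrogen sit on C7, and next to it C2 carries the ketene oxygen. In the aldehyde `COC([CH:1]=[O:6])OC`, C1 bears the carbonyl oxygen O6, a hydrogen and a carbon with two methoxy groups. C7-C1 forms, C2-O6 forms, and C7-C2 and C1-O6 each drop to a single bond. The product `COC(OC)[C@H]1OC(=O)[C@@H]1F` is a four-membered ring holding an ester group.

What should such a closure cost? The forecaster reasoned that the barrier should be that of a closure with no Lewis acid to activate the carbonyl. It thought that the fluorine on C7 should ease the attack of O6 on C2. The forecaster expected the step to release energy, trading a ketene and a carbonyl double bond for two new single bonds and an ester carbonyl. It reasoned that the four-membered ring should give part of that gain back.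

Before any number can mean anything, its terms must be fixed: energies are given in electronic energy at ωB97M-V/def2-TZVP//B3LYP-D3(BJ)/def2-SVP in the gas phase, unless something else is named, and a barrier is counted from the separated molecules. How high, then, is the climb to the saddle point? The calculation puts it at a barrier of 12.1 kcal/mol in electronic energy above the separated molecules at ωB97M-V/def2-TZVP//B3LYP-D3(BJ)/def2-SVP in the gas phase. The blind forecast of 30.0 kcal/mol for the barrier in electronic energy above the separated molecules at ωB97M-V/def2-TZVP//B3LYP-D3(BJ)/def2-SVP in the gas phase came out 17.9 kcal/mol too high.

And what does the whole step release? The two sides differ by a reaction energy of -49.1 kcal/mol in electronic energy between the separate, relaxed molecules of the two sides at ωB97M-V/def2-TZVP//B3LYP-D3(BJ)/def2-SVP in the gas phase. As for that balance, the blind forecast of -25.0 kcal/mol for the reaction energy in electronic energy between the separate, relaxed molecules of the two sides at ωB97M-V/def2-TZVP//B3LYP-D3(BJ)/def2-SVP in the gas phase came out 24.1 kcal/mol too high.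

A sceptic asks next where else the count could begin. The climb from a second starting point comes out as a barrier of 17.9 kcal/mol in electronic energy above the complex of the two partners at ωB97M-V/def2-TZVP//B3LYP-D3(BJ)/def2-SVP in the gas phase. How far apart do the two zeros lie on the level of the geometries? Counted from the complex of the two partners the barrier in electronic energy at B3LYP-D3(BJ)/def2-SVP in the gas phase is 8.1 kcal/mol higher than counted from the separated molecules. Keep basis-set superposition in mind: with a double-zeta basis, partners that sit close use each other's basis functions, so the complex and the saddle point both come out a few kcal/mol too low relative to the separated molecules.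

Does the answer hang on the functional and the basis set? With the saddle point and the minima on both sides kept as optimised at B3LYP-D3(BJ)/def2-SVP, the barrier in electronic energy above the separated molecules in the gas phase comes to 7.2 kcal/mol at B3LYP-D3(BJ)/def2-SVP, 13.6 kcal/mol at M06-2X/6-311+G(d,p), 10.9 kcal/mol at M06-2X/6-31G(d), 13.2 kcal/mol at ωB97X-D/6-311+G(d,p) and 12.1 kcal/mol at ωB97M-V/def2-TZVP. What does each change amount to, taken against the starting level? In electronic energy in the gas phase, the change from B3LYP-D3(BJ)/def2-SVP to M06-2X/6-31G(d)//B3LYP-D3(BJ)/def2-SVP raises the barrier, counted from the separated molecules, by 3.7 kcal/mol. Next, in electronic energy in the gas phase, the change from B3LYP-D3(BJ)/def2-SVP to M06-2X/6-311+G(d,p)//B3LYP-D3(BJ)/def2-SVP raises the barrier, counted from the separated molecules, by 6.4 kcal/mol. For the remaining functional, in electronic energy in the gas phase, the change from B3LYP-D3(BJ)/def2-SVP to ωB97X-D/6-311+G(d,p)//B3LYP-D3(BJ)/def2-SVP raises the barrier, counted from the separated molecules, by 6.0 kcal/mol.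

One question remains: what does a surrounding medium do to the number? For toluene, going from the gas phase to a conductor-like polarizable continuum model of toluene at B3LYP-D3(BJ)/def2-SVP, in electronic energy, moves the barrier, counted from the separated molecules, by 0.5 kcal/mol, which counts as about the same, and going from the gas phase to the SMD (solvation model based on density) continuum model of toluene at B3LYP-D3(BJ)/def2-SVP, in electronic energy, moves the barrier, counted from the separated molecules, by 0.2 kcal/mol, which counts as about the same. For acetonitrile, going from the gas phase to a conductor-like polarizable continuum model of acetonitrile at B3LYP-D3(BJ)/def2-SVP, in electronic energy, moves the barrier, counted from the separated molecules, by 0.8 kcal/mol, which counts as about the same, and going from the gas phase to the SMD (solvation model based on density) continuum model of acetonitrile at B3LYP-D3(BJ)/def2-SVP, in electronic energy, moves the barrier, counted from the separated molecules, by 0.2 kcal/mol, which counts as about the same.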